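Note to self: start with the groups at the reacting atoms, straight from the drawing `FC(F)(F)c1cc[c:3]([N+:9]#[C-:2])cc1>>FC(F)(F)c1cc[c:3]([C:2]#[N:9])cc1`. As drawn, from left to right, this step is a rearrangement of an isocyanide to a nitrile. On the left, `[C-:2]#[N+:9][c:3]1ccc(C(F)(F)F)cc1`, C3 is a carbon of a benzene ring and carries the isocyano group through N9. N9 has the formal plus charge, C2 has the formal minus charge, and a triple bond joins the two. C2 is the end atom of that group, with no other neighbour. The ring carbons on either side of C3 each carry a hydrogen. Straight across the ring from C3, in the para position, sits the trifluoromethyl group, three fluorines on one carbon. On the right, `[N:9]#[C:2][c:3]1ccc(C(F)(F)F)cc1`, C3 carries a cyano group through C2, and the triple bond runs from C2 out to N9. N9 is now the end atom, and neither it nor C2 has a formal charge on this side. The two molecules are isomers: the same atoms, connected differently. Two bonds change. C3-C2 is the new bond on the product side. C3-N9 breaks and is gone from the product. The comparison is of electronic energies in the gas phase; each reaction energy is taken between the reactant and the product, each at its lowest located minimum; the geometries come from B3LYP-D3(BJ)/def2-SVP and stay the same at both levels. From B3LYP-D3(BJ)/def2-SVP to ωB97M-V/def2-TZVP this step's reaction energy goes from -18.9 kcal/mol to -19.2 kcal/mol, a shift of -0.3 kcal/mol. Over 192 counted steps of this class, the shift has its median at -0.5 kcal/mol; -0.6 kcal/mol to -0.3 kcal/mol holds eight of ten; this step is among those counted and lies at the upper end of that span. With a further step of this class in hand, take 0.5 kcal/mol off the value at B3LYP-D3(BJ)/def2-SVP, and the result estimates that step's reaction energy at ωB97M-V/def2-TZVP; 0.2 kcal/mol is the margin, that span's farthest reach from its median; such a margin covers the move from one level to the other and says nothing of the error left at the second. Applied to this step, the rule turns -18.9 kcal/mol into -19.4 kcal/mol (less 0.5 kcal/mol); at ωB97M-V/def2-TZVP the calculation gives -19.2 kcal/mol, 0.2 kcal/mol away, inside the margin.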